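In `C/N=[C:2](\N)[C:3](C)(C)[C-:7]=[NH2+:9]>>C/N=[C:2](\N)[C:7]([NH2:9])=[C:3](C)C`, two methyl groups sit on C3, and C2 next to it bears an amino group and a doubly bonded nitrogen with a methyl group of its own. In this step a carbon-carbon bond forms, a carbon-carbon bond breaks, a carbon-carbon single bond becomes a double bond and a carbon-nitrogen double bond becomes a single bond; the steps of its class, steps that start from one molecule, taken from a public data set and computed anew, all share this pattern of bonds between the same elements. The sorting looks at the changing bonds and at which of them share an atom, at nothing beyond in the molecule; the members hold up to 9 non-hydrogen atoms.

What does the reactant look like around C7? C3 is a carbon with four carbon neighbours: the two methyl groups, C2 and C7. C7 has two neighbours, C3 and N9, and carries no hydrogen. It holds a formal negative charge; N9, doubly bonded to it and bearing two hydrogens, holds a formal positive charge. The reactant is neutral overall.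

Which bonds change? C2-C7 forms and C2-C3 breaks, in the same step. C7-N9 drops to a single bond, and C7-C3 rises to a double bond. At the saddle point C2, C3 and C7 form a ring, and N9 lies outside it.

What is new in the product? In `C/N=[C:2](\N)[C:7]([NH2:9])=[C:3](C)C` both formal charges are gone. C7 bears three neighbours, with N9 now an amino group on it, and C3 has three neighbours, C7 among them by its double bond.

The two barriers told here count from the minimum at the reactant end of the path; in this class one molecule passes through the saddle point; all at B3LYP-D3(BJ)/def2-SVP in the gas phase, the geometries and harmonic frequencies too. Vibrations keep half a quantum each even at absolute zero: the zero-point energy; its change on the way to the saddle point goes into the barrier. This step has an electronic barrier of 30.2 kcal/mol; with zero-point energy it stands at 28.5 kcal/mol: a correction of -1.7 kcal/mol. Over 114 counted steps of the class: a median correction of -1.7 kcal/mol, -2.2 kcal/mol to -1.3 kcal/mol for four in five; this step's correction lies inside that range. An estimate for a further step of the class: its electronic barrier with 1.7 kcal/mol taken off, give or take 0.5 kcal/mol; at least four counted steps in five bear that out. Applied here the rule yields 28.5 kcal/mol, the calculation 28.5 kcal/mol; that leaves 0.0 kcal/mol, which is inside the margin.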